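Study notes, reading the drawing first for the groups on the reacting atoms: `[CH:4]#[N+:1][NH-:6].C[C:8](C)=[CH:5]OC(F)(F)F>>C[C:8]1(C)[NH:6][N:1]=[CH:4][C@H:5]1OC(F)(F)F`. On the left, C4 carries one hydrogen and is triple-bonded to N1, which bears the positive charge. N6, joined to N1, bears the negative charge and one hydrogen. On the alkene, C5 carries one hydrogen and the trifluoromethoxy group, attached through oxygen, while C8 carries two methyl groups.

The step drawn here, read from left to right, is a 1,3-dipolar cycloaddition of a nitrile imine to an alkene.

Two bonds form, C4-C5 and N6-C8, and they close a five-membered ring. C5-C8 drops to a single bond, and C4-N1 goes from triple to double as drawn.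

The forecaster reasoned that the nitrile imine would be high in energy and would need only a small bend toward the alkene, so a simple alkene should meet a low barrier. It reasoned that the oxygen on C5 would donate weakly while the fluorines would withdraw strongly, so the help from polarisation should be muted. The forecaster argued that closing N6-C8 would create a quaternary centre at C8. The two methyl groups should get in the way of the incoming N6, and that cost should put the barrier somewhat above the simple case.

The forecaster reasoned that trading a pi bond and part of a triple bond for two sigma bonds and a ring with a conjugated carbon-nitrogen double bond should be strongly downhill. It expected three losses to trim that release: the stabilisation of a trisubstituted alkene, two methyl groups and a trifluoromethoxy group on adjacent ring carbons, and eclipsing in the new ring.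

For the energies, unless the sentence names something else, read every energy as electronic energy at ωB97M-V/def2-TZVP on geometries from B3LYP-D3(BJ)/def2-SVP in the gas phase and every barrier as measured from the separated molecules. The calculation finds an 11.2 kcal/mol barrier at ωB97M-V/def2-TZVP//B3LYP-D3(BJ)/def2-SVP in the gas phase, in electronic energy, above the separated molecules. The blind forecast of 13.0 kcal/mol for the barrier in electronic energy above the separated molecules at ωB97M-V/def2-TZVP//B3LYP-D3(BJ)/def2-SVP in the gas phase came out 1.8 kcal/mol too high, which counts as a hit.

Across the levels on these geometries, the barrier in electronic energy above the separated molecules in the gas phase, always with the saddle point and the minima on both sides as optimised at B3LYP-D3(BJ)/def2-SVP, comes to 7.9 kcal/mol at B3LYP-D3(BJ)/def2-SVP, 8.9 kcal/mol at M06-2X/6-31G(d), 7.8 kcal/mol at PBE0-D3(BJ)/def2-SVP, 10.8 kcal/mol at ωB97X-D/6-311+G(d,p) and 11.2 kcal/mol at ωB97M-V/def2-TZVP. Taking the shifts one by one, set against B3LYP-D3(BJ)/def2-SVP, M06-2X/6-31G(d)//B3LYP-D3(BJ)/def2-SVP moves the barrier, counted from the separated molecules, by 1.0 kcal/mol: the two values count as about the same; both barriers are in electronic energy in the gas phase. Next, set against B3LYP-D3(BJ)/def2-SVP, PBE0-D3(BJ)/def2-SVP//B3LYP-D3(BJ)/def2-SVP moves the barrier, counted from the separated molecules, by 0.1 kcal/mol: the two values count as about the same; both barriers are in electronic energy in the gas phase. Then, set against B3LYP-D3(BJ)/def2-SVP, ωB97X-D/6-311+G(d,p)//B3LYP-D3(BJ)/def2-SVP raises the barrier, counted from the separated molecules, by 2.9 kcal/mol; both barriers are in electronic energy in the gas phase.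

On to where the step leads. The step has a -62.4 kcal/mol reaction energy at ωB97M-V/def2-TZVP//B3LYP-D3(BJ)/def2-SVP in the gas phase, in electronic energy, between the minima at the two ends of the path. The path also carries a -54.9 kcal/mol reaction energy at B3LYP-D3(BJ)/def2-SVP in the gas phase, in electronic energy, between the minima at the two ends of the path. The two sides show a -67.1 kcal/mol reaction energy at ωB97M-V/def2-TZVP//B3LYP-D3(BJ)/def2-SVP in the gas phase, in electronic energy, between the separate, relaxed molecules of the two sides. The blind forecast of -47.0 kcal/mol for the reaction energy in electronic energy between the separate, relaxed molecules of the two sides at ωB97M-V/def2-TZVP//B3LYP-D3(BJ)/def2-SVP in the gas phase came out 20.1 kcal/mol too high.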